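`C/[N:2]=[C:5](C)/[CH:7]=[CH:4]\[O:3][SiH:1](C)C`

N2-Si1 and O3-Si1 are the two bonds to make and break in `C/[N:2]=[C:5](C)/[CH:7]=[CH:4]\[O:3][SiH:1](C)C>>C[N:2](/[C:5](C)=[CH:7]\[CH:4]=[O:3])[SiH:1](C)C`. The step drawn here, read from left to right, is a 1,5-shift of a silyl group from oxygen to nitrogen. On the left stands a single molecule with an imine at one end and an enol silyl ether at the other. N2 carries a methyl group and is double-bonded to C5, which carries a second methyl group and a single bond to C7. C7 and C4 each carry one hydrogen and share a double bond, drawn with C5 and O3 cis across it. O3 links C4 to Si1, and Si1 carries one hydrogen and two methyl groups. On the right stands an isomer, with an enamine nitrogen at one end and an aldehyde at the other. N2-Si1 is the new bond, and O3-Si1 is gone. N2 now has three single bonds, to its methyl group, to C5 and to Si1. O3 ends up as the carbonyl oxygen on C4, with no other partner. Along the chain, C5-C7 rises to a double bond and C4-O3 rises to a double bond, while N2-C5 drops to a single bond and C7-C4 drops to a single bond. The new C5-C7 double bond is drawn with N2 and C4 cis across it. A reaction energy is the difference between the reactant and the product, each at its lowest located minimum; only the level of the energy changes: the geometries are those of B3LYP-D3(BJ)/def2-SVP; all energies are electronic energies in the gas phase. The reaction energy of this step is 4.1 kcal/mol at M06-2X/def2-TZVP, 3.5 kcal/mol at ωB97M-V/def2-TZVP, a shift of -0.6 kcal/mol. Within the class, over 66 counted steps, the median shift is -1.4 kcal/mol and eight of ten fall between -2.1 kcal/mol and -0.7 kcal/mol; this step is among those counted and lies over that span. On a further step of the class, the estimate of the reaction energy at ωB97M-V/def2-TZVP is the value at M06-2X/def2-TZVP less 1.4 kcal/mol, usually to within 0.7 kcal/mol, that span's farthest reach from its median; it is the shift's spread that the margin measures: how near either level comes to the true value is another matter. Applied to this step, the rule turns 4.1 kcal/mol into 2.7 kcal/mol (less 1.4 kcal/mol), where ωB97M-V/def2-TZVP gives 3.5 kcal/mol; the difference, 0.8 kcal/mol, is outside the margin.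

How often such an estimate holds was counted on some computed cases of the class; for further cases it may hold less often.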